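Start with what sits on the two nitrogens. In `FC(c1cc(C(F)(F)F)cc(CO[C@H]2CC[C@@H:1]([N:2]([C:5](OC)=[O:4])[CH3:3])[C@@H]2c2ccccc2)c1)(F)F`, compound P, N2 carries the methyl group C3 and C1, a carbon of a five-membered ring; the next ring carbon holds a phenyl group, and the one after it holds a benzyl ether with two trifluoromethyl groups. C5 carries the carbonyl oxygen O4 and a methoxy group. In `c1(N2CC[CH2:10][N:11]([CH2:12]C2)[C:9](=[O:8])[O:6][C:7](C)(C)C)nc(C)cc(n1)Nc1ccccc1`, compound Q, N11 sits inside a seven-membered ring, flanked by the methylene carbons C10 and C12. C9 carries the carbonyl oxygen O8 and O6, which leads to a tertiary butyl group, and the other ring nitrogen holds a pyrimidine bearing a methyl and a phenylamino group.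

The step, each time, is a turn around the bond from carbon to nitrogen in a carbamate. Both drawings share the same core: a carbonyl carbon with an ether oxygen, joined to a nitrogen with two carbon groups and no hydrogen. Behind the energies and geometries stands a neural network potential named OrbMol v2. The differences lie around that core: a methyl and a branched ring carbon on N2, against two methylenes tied into one ring on N11, and a methoxy group against a tertiary butoxy group.

Energies are gas-phase electronic energy, measured from the starting form. The turn passes over a saddle point 14.3 kcal/mol above the start for compound P. One starting conformer of each molecule was followed. Before the turn C1 of compound P stands on the side of O4, and after the turn C3 does. C5-N2 of compound P moves from 1.36 Å through 1.42 Å in the transition structure to 1.36 Å. The end minus the start of compound P comes to 0.6 kcal/mol, and the two count as level. OrbMol v2 approximates ωB97M-V in def2-TZVPD.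

The path then takes a climb of 19.5 kcal/mol to the saddle point for compound Q. The side of O8 of compound Q is held by C12 before the turn and by C10 after the turn. The torsion O8-C9-N11-C10 of compound Q goes from about -170° before the turn to 68° in the transition structure and to about 5° after the turn. The dihedral angle O8-C9-N11-C12 of compound Q goes from about -15° before the turn to -62° in the transition structure and to about 175° after the turn. At the saddle point both groups on N11 of compound Q lean toward O8, one on each face of the carbonyl plane. C9-N11 of compound Q is 1.36 Å before the turn, 1.42 Å at the saddle and 1.36 Å after the turn. At the saddle point the sum of the three bond angles at N11 of compound Q comes to about 340°; it is 355° before the turn and 359° after the turn. C9-O6 of compound Q goes from 1.34 Å before the turn to 1.33 Å at the transition state and to 1.34 Å after the turn, and C9-O8 of compound Q goes from 1.22 Å before the turn to 1.21 Å at the transition state and to 1.22 Å after the turn. End minus start of compound Q comes to 0.3 kcal/mol, and the two count as level. One saddle point was computed for each molecule, and more may exist.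

Now set the pair side by side. The barrier of compound Q is 5.2 kcal/mol higher than that of compound P. Away from the carbamate, compound P has a phenyl-bearing ring beside its nitrogen, and compound Q has its nitrogen within the ring itself. These are different molecules, so a gap in barrier need not come from the axis alone.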